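In `C[C@H](c1ccc(F)cc1)[CH:7]=[O+:3][BH-:9](C)C>>C[C@H](c1ccc(F)cc1)[CH2:7][O:3][B:9](C)C`, B9 on the left carries two methyl groups and H9, and O3 is its fourth neighbour. C7, joined to O3 by a double bond, carries one hydrogen and a carbon that bears a methyl group, a hydrogen and a para-fluorophenyl ring.

As drawn, from left to right, this step is a hydride shift from boron to carbon in the Lewis adduct of a borane and a carbonyl compound.

What is each molecule? The left side is one species with two formal charges, plus on O3 and minus on B9. Its carbonyl part is an aldehyde unit with C7 as the carbonyl carbon, and its borane part is bound through O3. The right side is a neutral molecule with no formal charges. There B9 has three neighbours, the two methyl groups and O3, and O3 links B9 to C7.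

Which bonds differ between the two sides? H9-C7 is the new bond on the product side. B9-H9 is gone. C7-O3 drops to a single bond.

What stands at C7 on the product side? It has two hydrogens, one of them H9, and its other two neighbours are O3 and the carbon that bears the ring.

Only the level of the energy changes: the geometries are those of B3LYP-D3(BJ)/def2-SVP; by reaction energy is meant the difference between the reactant and the product, each at its lowest located minimum; the comparison is of electronic energies in the gas phase.

This step's reaction energy is -48.7 kcal/mol at M06-2X/def2-TZVP and -46.2 kcal/mol at ωB97M-V/def2-TZVP; the shift is +2.5 kcal/mol.

Among the 253 steps counted for this class, the same change of level shifts the reaction energy by +2.2 kcal/mol in the median, by +1.8 kcal/mol to +2.6 kcal/mol in eight of ten; this step is among those counted and lies inside that span.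

As to a further step of the class, the estimate of the reaction energy at ωB97M-V/def2-TZVP is the value at M06-2X/def2-TZVP plus 2.2 kcal/mol; the margin is 0.4 kcal/mol (how far the span above reaches from its median); what the margin covers is the shift's spread among the counted steps, not the error of either level.

Worked on this step, -48.7 kcal/mol plus 2.2 kcal/mol makes -46.5 kcal/mol; at ωB97M-V/def2-TZVP the calculation gives -46.2 kcal/mol; the difference, 0.3 kcal/mol, is inside the margin.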